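`[CH2:5]=[N+:9]=[N-:8].CC(C)[C:2]#[CH:4]>>CC(C)[C:2]1=[CH:4][N:8]=[N:9][CH2:5]1`

`C[CH:5]=[N+:9]=[N-:8].CC(C)[C:2]#[CH:4]>>CC(C)[C:2]1=[CH:4][N:8]=[N:9][C@H:5]1C`

The pair shown is made of two reactions of a single class: each time, from left to right as drawn, a 1,3-dipolar cycloaddition of a diazo compound to an alkyne.

Same in the hydrogen member and the methyl member: the alkyne on the left-hand side, with its isopropyl group on C2 and its hydrogen on C4. Beside it stands the diazo compound, its chain running C5, N9, N8, with a formal positive charge on N9 and a formal negative charge on N8. On the right-hand side of each reaction stands one neutral molecule, a ring of five atoms: C2, C4, N8, N9, C5. New there are C5-C2 and N8-C4, the two bonds that close the ring. No bond is gone outright: C5-N9 drops to a single bond, C2-C4 drops to a double bond, and both formal charges are gone. The one changed group sits directly on C5, an atom whose bonds change. In the hydrogen member it is a hydrogen, in the methyl member a methyl group, each time at the carbon end of the diazo chain on the left-hand side and on the ring carbon between C2 and N9 on the right-hand side.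

Lower means further towards the negative; at 1.0 kcal/mol or less apart, two reaction energies are too close to call; at neither level is a structure relaxed again: reactants and products stand as optimised at B3LYP-D3(BJ)/def2-SVP; the reaction energies compared are electronic ones, for the gas phase; for both members the reaction energy is taken between the separate, relaxed molecules of the two sides, right-hand side less left-hand side.

The reaction energies at B3LYP-D3(BJ)/def2-SVP are -54.2 kcal/mol (the hydrogen member) and -56.0 kcal/mol (the methyl member), so that the methyl member lies 1.8 kcal/mol lower.

At ωB97M-V/def2-TZVP the reaction energy of the hydrogen member is -56.0 kcal/mol and that of the methyl member -58.5 kcal/mol; the difference comes to 2.5 kcal/mol, and the lower value belongs to the methyl member.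

The difference, the methyl member's reaction energy less the hydrogen member's, is what a formal exchange would cost or give: the methyl member's reaction forwards together with the hydrogen member's backwards.

Between B3LYP-D3(BJ)/def2-SVP and ωB97M-V/def2-TZVP the shifts in reaction energy are -1.8 kcal/mol for the hydrogen member, -2.5 kcal/mol for the methyl member; that takes the difference from -1.8 kcal/mol to -2.5 kcal/mol: a change of 0.7 kcal/mol.

For this class the count runs over 566 pairs, which draw on 491 reactions: by size, reaction energies shift by 2.5 kcal/mol in the median and differences change by 0.5 kcal/mol; eight in ten differences change by no more than 1.4 kcal/mol; 448 pairs can be ranked at B3LYP-D3(BJ)/def2-SVP, and at ωB97M-V/def2-TZVP the ranking is unchanged in 405, reversed in 11 and lost, as too close, in 32; this pair was itself counted for the class.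

For one more pair from the class, the difference at B3LYP-D3(BJ)/def2-SVP is kept as the estimate at ωB97M-V/def2-TZVP, with 1.4 kcal/mol either way covering eight cases out of ten; of the 448 ranked pairs the ranking survives in 405; for a single reaction energy the median shift is 2.5 kcal/mol: at least twice a difference's 0.5 kcal/mol; the 1.4 kcal/mol reflects how the differences scatter, not how accurate either level is.

This pair's own difference changes by 0.7 kcal/mol between the two settings, within the rule's 1.4 kcal/mol; at B3LYP-D3(BJ)/def2-SVP as at ωB97M-V/def2-TZVP, the lower reaction energy belongs to the methyl member.

How often such an estimate holds was counted on some computed cases of the class; for further cases it may hold less often.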